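The bonds to make and break, named by their atom labels, come from the reaction as drawn: `C#[C:1][C:5](=O)[N:4](C)[C:8](=O)O>>C[N:4]=[C:5]=O.C#[C:1][C:8](=O)O`. The steps classed with this one are steps that start from one molecule, taken from two public data sets and computed anew; they share one pattern of bonds with it: a carbon-carbon bond forms, a carbon-carbon bond breaks, a carbon-nitrogen bond breaks and a carbon-nitrogen single bond becomes a double bond. Membership goes by the changing bonds and by which of them share an atom, not by what else the molecule bears; the largest member has 10 non-hydrogen atoms.

The reactant is one open-chain molecule in which N4 bears three carbons: a methyl group, the carbonyl carbon C5 and the carbonyl carbon C8. C5 has a double-bonded oxygen and a bond to C1, an alkyne carbon that is triple-bonded to a terminal carbon with its hydrogen. C8 has a double-bonded oxygen and a hydroxyl group, which makes it a carboxylic acid end bonded to N4. In the step, C8-C1 forms, C1-C5 breaks, N4-C8 breaks and N4-C5 rises to a double bond. At the saddle point, C1, C5, N4 and C8 are the reacting atoms of a ring of four atoms. The one molecule comes apart into two products. One is methyl isocyanate, in which C5 now has double bonds to both N4 and its oxygen. The other is propiolic acid, in which the alkyne carbon C1 is now bonded directly to the acid carbon C8.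

B3LYP-D3(BJ)/def2-SVP, gas phase, for energies, geometries and harmonic frequencies alike; in this class one molecule passes through the saddle point, and both barriers count from the minimum at the reactant end of the path. The energy that vibrations keep at absolute zero, the zero-point energy, differs between starting point and saddle point: that difference is added to the electronic barrier. A correction of -3.2 kcal/mol leads from this step's barrier of 73.7 kcal/mol in electronic energy to 70.5 kcal/mol with zero-point energy. Four in five of 151 counted steps of the class show a correction from -4.2 kcal/mol to -2.4 kcal/mol, median -3.2 kcal/mol; this step's correction lies inside that range. To estimate a further step of this class, take 3.2 kcal/mol off its electronic barrier and expect to be within 1.0 kcal/mol, as for at least four in five counted steps. 73.7 kcal/mol less 3.2 kcal/mol leaves 70.5 kcal/mol; computed: 70.5 kcal/mol; the gap, 0.0 kcal/mol, lies inside the margin.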